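Student: Which bonds have to be made and which broken, atom by atom, in `CC(C)(C)OC[C:7]#[CH:3].C[S:2][OH:5]>>CC(C)(C)OC[C:7](=[CH2:3])[S@@:2](C)=[O:5]`?

Tutor: Two bonds form, C3-H5 and C7-S2, and one breaks, O5-H5. As drawn, from left to right, this step is a syn addition of a sulfenic acid to an alkyne over five centres, giving the vinyl sulfoxide. Take the alkyne, `[CH:3]#[C:7]COC(C)(C)C`, to begin with. Its triple bond is C3-C7, at the open end of the chain. C3 is the terminal carbon and bears one hydrogen of its own. C7 bears a methylene group, and that methylene is joined through an ether oxygen to a carbon carrying three methyl groups. The partner, `C[S:2][OH:5]`, has a methyl group on S2, and S2 is joined to O5, which bears H5. In the product, `[CH2:3]=[C:7](COC(C)(C)C)[S@@:2](C)=[O:5]`, C3 is a methylene end with two hydrogens, its own and the former H5. C3-C7 is a double bond there. C7 has three neighbours: C3, the methylene of the ether chain and S2. S2 is a stereocentre as drawn, with the methyl group, C7 and O5 around it, and the sulfur-oxygen link, single in the acid, is drawn double in the sulfoxide.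

The zero of every barrier is the separated molecules; the geometries are those optimised in the gas phase, and a solvent model enters by single-point energies on them; one level serves throughout, B3LYP-D3(BJ)/def2-SVP, and the energies are electronic. In the gas phase this step's barrier is 2.4 kcal/mol; in a conductor-like polarizable continuum model of acetonitrile it is 6.3 kcal/mol, and the shift is +3.9 kcal/mol. Across the 338 steps counted in this class, the shift of the barrier has +3.0 kcal/mol as its median and +2.3 kcal/mol to +3.7 kcal/mol as the span of eight in ten; this step, itself counted, lies above that span. With a further step of the class in view, add 3.0 kcal/mol to its barrier in the gas phase to estimate the one in the conductor-like model of acetonitrile; the margin on that is 0.7 kcal/mol, the farthest that the span runs from its median; what the margin covers is the shift's spread among the counted steps, not a model's error. For the step at hand, 2.4 kcal/mol plus 3.0 kcal/mol gives 5.4 kcal/mol, while the conductor-like model of acetonitrile gives 6.3 kcal/mol; the two lie 0.9 kcal/mol apart, outside the margin; without the 3.0 kcal/mol of the rule the gap is 3.9 kcal/mol.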